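The question is which bonds change in the step `CCCC[C@@:6]1([F:7])[N:2]=[N:9]1>>CCCC[C:6][F:7].[N:2]#[N:9]`, and what margin a further step of its class calls for. The reacting carbon C6 carries a fluorine atom, F7, and a straight butyl chain, and its other two bonds run to the bare nitrogen atoms N2 and N9. The step drawn here, read from left to right, is a loss of dinitrogen from a diazirine to a carbene. The reactant `CCCC[C:6]1([F:7])[N:2]=[N:9]1` is a three-membered ring of one carbon and two nitrogen atoms, with a double bond drawn between the nitrogen atoms. On the product side stand two separate molecules. The carbene `CCCC[C:6][F:7]` has C6 with two neighbours, the butyl chain and F7, and is drawn uncharged. Dinitrogen `[N:2]#[N:9]` is the diatomic molecule of N2 and N9. The product side holds no bond between atoms that stood apart in the reactant. Two bonds break, C6-N2 and C6-N9, and N2-N9, drawn double in the ring, is drawn triple in dinitrogen. All energies are electronic energies in the gas phase; a reaction energy is the difference between the separate, relaxed molecules of the two sides; both levels are run on one set of geometries, from B3LYP-D3(BJ)/def2-SVP. At B3LYP-D3(BJ)/def2-SVP this step's reaction energy is 14.0 kcal/mol; at ωB97M-V/def2-TZVP it is 7.2 kcal/mol; the shift is -6.8 kcal/mol. In this class, with 107 steps counted, the median shift is -6.2 kcal/mol and eight of ten fall between -6.8 kcal/mol and -5.3 kcal/mol; among those counted, this step lies at the lower end of that span. As to a further step of the class, its reaction energy at B3LYP-D3(BJ)/def2-SVP less 6.2 kcal/mol stands for the one at ωB97M-V/def2-TZVP, allowing 0.9 kcal/mol (how far that span reaches from its median); such a margin covers the move from one level to the other and says nothing of the error left at the second. Worked on this step, 14.0 kcal/mol less 6.2 kcal/mol makes 7.8 kcal/mol, against 7.2 kcal/mol at ωB97M-V/def2-TZVP, a gap of 0.6 kcal/mol, inside the margin.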